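The forecaster thought at once of a shift of the hydroperoxy oxygen along a chain of three carbons. The structures themselves say this much. In `C=[C:9]([O:5]O)/[CH:3]=[CH:7]\N` the oxygen O5 is attached to C9, which also carries a terminal methylene group and is joined to C3. C3 is drawn with a double bond to C7, and C7 bears the amino group. In `C=[C:9]=[CH:3][CH:7](N)[O:5]O` the oxygen stands on C7, next to the amino group, and C9 is the middle carbon of an allene. C9-O5 breaks and C7-O5 forms. C3-C7 drops to a single bond and C9-C3 rises to a double bond. The reacting atoms O5, C9, C3 and C7 close a ring of four atoms at the transition state.

The forecaster reasoned that O5 would have to bridge C9 and C7 in one tight arrangement, and it thought that this should be intrinsically costly. It expected the substituents to soften the cost. The forecaster argued that positive charge would spread over the three carbons as the oxygen departs, and that the nitrogen lone pair could support C7, the atom toward which O5 travels. The forecaster pictured the hydroperoxy group as a fair leaving group that should keep a lone pair ready for the new bond. To the forecaster the saddle point would look like an ion pair of an allyl cation and a peroxide anion, which it judged to be cheaper than a purely covalent shift. From a bridging oxygen it inferred that both carbon-oxygen contacts should be stretched to the same length, and that the transition state would be central.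

The geometry comes first. At the start of the path the optimised structure has a C9-O5 distance of 1.39 Å at the reactant end of the path. For the breaking bond, the saddle point shows a C9-O5 distance of 2.10 Å at the transition state. On this contact, the forecast of 2.05 Å for C9-O5 was 0.05 Å too short, which counts as a hit. The new bond ends as a C7-O5 distance of 1.44 Å at the product end of the path, and on the way there the calculation finds a C7-O5 distance of 2.14 Å at the transition state. The forecast of 2.05 Å for C7-O5 was 0.09 Å too short, which counts as a hit. The saddle point carries a single imaginary frequency of 335i cm-1, and in that motion C7-O5 makes up 56% of the stretching of the two forming and breaking bonds in the imaginary mode.

How far the bonds have come is a question of bond orders, and a convention is needed: by bond order is meant the Wiberg bond order in the IAO basis, by charge the IAO charge, at B3LYP-D3(BJ)/def2-SVP. The two contacts of the oxygen have a C9-O5 bond order of 0.32 at the transition state and a C7-O5 bond order of 0.31. Counted as progress, C9-O5 has made 68% of its change in bond order, while C7-O5 has made 35% of its change in bond order. In the carbon chain the computed structure shows a C9-C3 bond order of 1.55 and a C3-C7 bond order of 1.25. As for the course of the path, along the path the bonds change in one stage, and along the path C9-O5 changes before C7-O5. On average the two forming and breaking bonds stand at 51% of their change in bond order at the transition state. Regarding the place of the saddle point along the path, the blind forecast that the transition state would be central holds: this is a central transition state.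

The charge on the migrating oxygen can be followed as well. The calculation assigns O5 with a charge of -0.19 e at the reactant end of the path and O5 with a charge of -0.40 e at the transition state.

There remains the height of the saddle point. For what comes next, energies are given in electronic energy at ωB97M-V/def2-TZVP//B3LYP-D3(BJ)/def2-SVP in the gas phase, unless something else is named, and a barrier is counted from the minimum at the reactant end of the path. Between its two ends the step has a reaction energy of 16.6 kcal/mol in electronic energy between the minima at the two ends of the path at ωB97M-V/def2-TZVP//B3LYP-D3(BJ)/def2-SVP in the gas phase. With another functional on the same structures the result is a 68.2 kcal/mol barrier in electronic energy above the minimum at the reactant end of the path at M06-2X/def2-TZVP//B3LYP-D3(BJ)/def2-SVP in the gas phase. The reference treatment yields a 63.1 kcal/mol barrier in electronic energy above the minimum at the reactant end of the path at ωB97M-V/def2-TZVP//B3LYP-D3(BJ)/def2-SVP in the gas phase. Against this value, the blind forecast of 35.0 kcal/mol for the barrier in electronic energy above the minimum at the reactant end of the path at ωB97M-V/def2-TZVP//B3LYP-D3(BJ)/def2-SVP in the gas phase was 28.1 kcal/mol too low.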